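`COC(=O)[CH:6]=[N+:3]=[N-:9].COC[CH:7]=[S:1]`

The ring of atoms in which the bonds change has five members at the saddle point: C6, N3, N9, C7 and S1, drawn from the two molecules of `COC(=O)[CH:6]=[N+:3]=[N-:9].COC[CH:7]=[S:1]>>COC[C@@H:7]1[N:9]=[N:3][C@@H:6](C(=O)OC)[S:1]1`. As drawn, from left to right, this step is a 1,3-dipolar cycloaddition of a diazo compound to a thiocarbonyl group. In the diazo compound, C6 bears one hydrogen and a methyl ester group, and a double bond joins it to N3. N3 has a formal positive charge, and the end atom N9, bound to N3, has a formal negative charge. In the thiocarbonyl compound, C7 is double-bonded to S1 and bears one hydrogen and a methoxymethyl group. Two bonds form: C6-S1 joins the carbon of the diazo compound to the sulfur, and N9-C7 joins its end nitrogen to the thiocarbonyl carbon. C6-N3 drops to a single bond, and S1-C7 drops to a single bond. New in the product is a five-membered ring of one sulfur, two nitrogens and two carbons, with no formal charge on N3 or N9. C6 now bears its hydrogen, its ester group, N3 and S1; C7 bears its hydrogen, its methoxymethyl group, S1 and N9. Both barriers count from the separated molecules, at B3LYP-D3(BJ)/def2-SVP in the gas phase, with geometries and harmonic frequencies of that level; in this class two molecules meet at the saddle point. The energy that vibrations keep at absolute zero, the zero-point energy, differs between starting point and saddle point: that difference is added to the electronic barrier. With zero-point energy the barrier of this step reads 4.4 kcal/mol, in electronic energy 2.9 kcal/mol: they differ by the correction, +1.5 kcal/mol. Counted over 44 of the class's steps, the correction has a median of +1.4 kcal/mol; the middle four fifths reach from +1.0 kcal/mol to +1.8 kcal/mol; the step told here lies inside that range. The rule to carry over: electronic barrier plus 1.4 kcal/mol gives the barrier with zero-point energy, within 0.4 kcal/mol for at least four in five counted steps. Applied here the rule yields 4.3 kcal/mol, the calculation 4.4 kcal/mol; that leaves 0.1 kcal/mol, which is inside the margin.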